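As drawn, `[H]/[N:2]=[CH:1]/[CH:6](C)[C:3](C)(O)[OH:5]` holds an imine and a carbon with two hydroxyl groups. C3 bears a methyl group, a hydroxyl group that stays out of the events, and the hydroxyl oxygen O5 with its hydrogen H5. C3 is bonded to C6, which carries a methyl group of its own. C6 is bonded to the imine carbon C1, and C1 is doubly bonded to N2.

Which bonds must change to reach `C[C:3](=[O:5])O` and `C/[CH:6]=[CH:1]/[NH2:2]`? N2-H5 forms. O5-H5 breaks. C3-C6 breaks. C3-O5 rises to a double bond, C1-C6 rises to a double bond, and N2-C1 drops to a single bond. The reacting atoms H5, O5, C3, C6, C1 and N2 make up a ring of six atoms at the transition state.

What would one expect from the structures alone? The forecaster reasoned that a cyclic hydrogen shift of this kind should pass through a single transition state with no intermediate. It reasoned that moving a hydrogen between two heteroatoms should cost little, so the hydrogen transfer was expected to run ahead of the carbon-carbon cleavage. The forecaster judged that bond making and bond breaking would balance, so the transition state should sit in the middle of the path. For the height of the climb, the forecaster argued that an uncatalysed fragmentation which must split a carbon-carbon bond should demand heating, and it guessed a barrier on that scale.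

Two conventions come before any number. For the energies, unless something else is named, an energy here is an electronic energy at B3LYP-D3(BJ)/def2-SVP in the gas phase, and a barrier is counted from the minimum at the reactant end of the path. For the bonds, the bond orders are of Wiberg's kind, in the IAO basis and the charges are IAO charges.

Where do the atoms stand at the start of the stretch? The thing to look at is the distance from H5 to the nitrogen and the state of the carbon-carbon link. The calculation gives that at 3% of the stretch of the path in which the bonds change the electronic energy at B3LYP-D3(BJ)/def2-SVP in the gas phase is 4.6 kcal/mol above the minimum at the reactant end of the path, with N2-H5 at 1.64 Å (bond order 0.16), O5-H5 at 0.99 Å (0.71), C3-C6 at 1.61 Å (0.89).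

Where along the way is the top? According to the calculation, the transition state lies at 45% of the stretch of the path in which the bonds change. On that matter, the blind forecast that the transition state would be central holds: judged by how far the bond changes have come, the transition state is central.

How high is the top? The calculation gives a barrier of 22.8 kcal/mol in electronic energy above the minimum at the reactant end of the path at B3LYP-D3(BJ)/def2-SVP in the gas phase. On the same geometry, the second level gives a barrier of 28.2 kcal/mol in electronic energy above the minimum at the reactant end of the path at ωB97M-V/def2-TZVP//B3LYP-D3(BJ)/def2-SVP in the gas phase. Set against the first of these, the blind forecast of 33.0 kcal/mol for the barrier in electronic energy above the minimum at the reactant end of the path at B3LYP-D3(BJ)/def2-SVP in the gas phase came out 10.2 kcal/mol too high.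

Do the hydrogen transfer and the cleavage keep pace at the top? By the calculation, at the transition state, O5-H5 is further along than C3-C6. On the sequence along the whole path, the blind forecast that O5-H5 would change before C3-C6 along the path has the numbers leaning in its favour: they put O5-H5 ahead at the transition state, though not by enough on every measure for a firm call.

Does the path pause anywhere between the two ends? On the shape, the forecast that the path would run in one stage holds: the path has a single stage.

What is left of the old bonds at the product end? The places to look are again H5, now between its two partners, and the gap between C3 and C6. The calculation gives that at 99% of the stretch of the path in which the bonds change the electronic energy at B3LYP-D3(BJ)/def2-SVP in the gas phase is 7.1 kcal/mol above the minimum at the reactant end of the path, with N2-H5 at 1.02 Å (bond order 0.85), O5-H5 at 1.85 Å (0.06), C3-C6 at 2.43 Å (0.09).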